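`CC(C)(C)OC(=O)[CH:6]=[N+:3]=[N-:5].FC(F)C[C:2]#[CH:4]`

The tert-butyl ester group and a hydrogen sit on C6 of the diazo compound `CC(C)(C)OC(=O)[CH:6]=[N+:3]=[N-:5]`, and the chain of nitrogens runs from C6 through N3 to the terminal N5. In the alkyne `FC(F)C[C:2]#[CH:4]`, C4 carries a hydrogen, while C2 carries a methylene group joined to a carbon with two fluorines. The two ends of the diazo compound, C6 and N5, can meet the two alkyne carbons in two ways. The path named substituted carbon at nitrogen is drawn as `CC(C)(C)OC(=O)[CH:6]=[N+:3]=[N-:5].FC(F)C[C:2]#[CH:4]>>CC(C)(C)OC(=O)[C@H:6]1[N:3]=[N:5][C:2](CC(F)F)=[CH:4]1`: C6-C4 and N5-C2 form, and the product is `CC(C)(C)OC(=O)[C@@H]1C=C(CC(F)F)N=N1`. The path named substituted carbon at carbon is drawn as `CC(C)(C)OC(=O)[CH:6]=[N+:3]=[N-:5].FC(F)C[C:2]#[CH:4]>>CC(C)(C)OC(=O)[C@H:6]1[N:3]=[N:5][CH:4]=[C:2]1CC(F)F`: C6-C2 and N5-C4 form, and the product is `CC(C)(C)OC(=O)[C@H:6]1[N:3]=[N:5][CH:4]=[C:2]1CC(F)F`. Each product holds a ring of five atoms, made of C6, N3, N5 and the two former alkyne carbons. On both paths C6-N3 drops to a single bond, and the triple bond C2-C4 of the alkyne is drawn double in the ring.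

The forecaster reasoned that the ester on C6 would leave the diazo compound electron-poor and that the alkyne would be only weakly activated. It reasoned that the filled alkyne orbital would meet the empty orbital of the diazo compound. The forecaster expected that the empty orbital would be concentrated on C6, which is probably mistaken since in a diazo ester it lies mainly on the nitrogens, and that the filled orbital would have its larger lobe on C4. On the forecaster's premise, that match should join C6 to C4 and N5 to C2. The forecaster thought that the fluorinated chain on C2 and the ester on C6 would get in each other's way on the substituted carbon at carbon path. The forecaster judged that charge developing on C2 would be better tolerated than charge developing on C4. The forecaster expected that the substituted carbon at nitrogen path would have the lower barrier, and that orbital coefficients and the spacing of the two groups would jointly set the size of the gap.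

Energies are given in electronic energy at ωB97M-V/def2-TZVP//B3LYP-D3(BJ)/def2-SVP in the gas phase and a barrier is counted from the separated molecules, unless something else is named. The blind forecast that the substituted carbon at nitrogen path would have the lower barrier holds: the barrier in electronic energy above the separated molecules at ωB97M-V/def2-TZVP//B3LYP-D3(BJ)/def2-SVP in the gas phase on the substituted carbon at carbon path, 18.4 kcal/mol, is higher than that on the substituted carbon at nitrogen path, 17.3 kcal/mol. For the size of the difference, the blind forecast of 2.0 kcal/mol for the gap by which the substituted carbon at nitrogen path would lie below the other, both barriers taken in electronic energy above the separated molecules at ωB97M-V/def2-TZVP//B3LYP-D3(BJ)/def2-SVP in the gas phase, came out 0.9 kcal/mol too large, which counts as a hit. The substituted carbon at nitrogen path is favoured over the substituted carbon at carbon path, of the paths computed, and the barrier in electronic energy above the separated molecules at ωB97M-V/def2-TZVP//B3LYP-D3(BJ)/def2-SVP in the gas phase of the substituted carbon at carbon path lies 1.1 kcal/mol above that of the substituted carbon at nitrogen path.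

Next come the transition states, where the reacting atoms form a ring of five atoms on both paths and the ester carbonyl group is s-trans. The bond orders are of Wiberg's kind, in the IAO basis, at B3LYP-D3(BJ)/def2-SVP. The transition state is early in both paths. C6-C4 has made 32% of its change in bond order at the transition state of the substituted carbon at nitrogen path, and N5-C2 has made 25% of its change in bond order. C6-C2 has made 31% of its change in bond order at the transition state of the substituted carbon at carbon path, and N5-C4 has made 28% of its change in bond order. Set side by side, the mean share of their change in bond order that the two forming bonds have made at the transition state of the substituted carbon at nitrogen path, 29%, and that at the transition state of the substituted carbon at carbon path, 29%, are about the same. The balance between the two forming bonds is given by the synchronicity, and the synchronicity at the transition state of the substituted carbon at carbon path, 0.95, is larger than that at the transition state of the substituted carbon at nitrogen path, 0.88. Beyond the transition states lie the ring products, and the reaction energy in electronic energy between the separate, relaxed molecules of the two sides at ωB97M-V/def2-TZVP//B3LYP-D3(BJ)/def2-SVP in the gas phase on the substituted carbon at nitrogen path, -49.9 kcal/mol, and that on the substituted carbon at carbon path, -50.1 kcal/mol, are about the same. A last comparison concerns the two barriers again: the barrier in electronic energy above the separated molecules at B3LYP-D3(BJ)/def2-SVP in the gas phase on the substituted carbon at nitrogen path, 11.7 kcal/mol, is lower than that on the substituted carbon at carbon path, 13.1 kcal/mol.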